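`C[Si](C)(C)C[SiH2:8][C:9](C)=[O:6]`

Si8-O6, Si8-C9 and C9-O6 are the three bonds at stake in `C[Si](C)(C)C[SiH2:8][C:9](C)=[O:6]>>C[Si](C)(C)C[SiH2:8][O:6][C:9]C`.

As drawn, from left to right, this step is a 1,2-shift of silicon from carbon to oxygen in an acylsilane.

What is the reactant? It is a single neutral, open-chain molecule with two silicon atoms, and neither side of the reaction holds a ring. Si8 is the silicon at the reacting end. It carries two hydrogens, a methylene carbon and the carbonyl carbon C9. The methylene carbon links Si8 to the second silicon, which bears three methyl groups.

What sits at the other two reacting atoms? C9 belongs to an acetyl group: it holds a methyl group, O6 by a double bond and Si8 by a single bond. O6 is bonded to C9 alone and carries no hydrogen.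

Which bonds change, and in what way? Si8-C9 breaks. Si8-O6 forms as a new bond. C9-O6 drops to a single bond. These three links between the three labelled atoms are the whole of the change as drawn. Each hydrogen on Si8 stays on that silicon, the methyl group stays on C9, and the methylene bridge and the trimethylsilyl end stay as they are.

What is new in the product? It is an isomer of the reactant, with the same atoms in a different connection. O6 now bridges Si8 and C9 through two single bonds. Si8 bears O6 in the place that C9 held, which leaves this silicon with four bonds, as in the reactant. C9 bears two bonds, one to its methyl group and one to O6, and it is drawn as a neutral carbene carbon.

In this class one molecule passes through the saddle point; level, geometries and harmonic frequencies: B3LYP-D3(BJ)/def2-SVP, gas phase; both barriers count from the reactant at its lowest located minimum.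

Zero-point energy is what a molecule's vibrations keep at absolute zero; a barrier takes in its change from starting point to saddle point.

A correction of -0.8 kcal/mol leads from 36.5 kcal/mol in electronic energy to 35.7 kcal/mol with zero-point energy.

Four in five of 81 counted reactions of the class show a correction from -1.1 kcal/mol to -0.4 kcal/mol, median -0.7 kcal/mol.

Among these reactions a correction of -0.7 kcal/mol brought the electronic barrier to the one with zero-point energy, within a margin of 0.4 kcal/mol, in at least four cases in five.

For this reaction the median correction gives 35.8 kcal/mol, the computed barrier 35.7 kcal/mol: a gap of 0.1 kcal/mol, inside the margin. With the geometries unchanged, a better level, ωB97M-V/def2-TZVP, gives this step an electronic barrier of 28.8 kcal/mol.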